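Two bonds have to be made and one broken in `Brc1ccc([C:1]#[CH:9])cc1.C[S:3][OH:6]>>C[S@@:3](/[CH:9]=[CH:1]/c1ccc(Br)cc1)=[O:6]`: C1-H6 and C9-S3 form, and O6-H6 breaks. As drawn, from left to right, this step is a syn addition of a sulfenic acid to an alkyne over five centres, giving the vinyl sulfoxide. The alkyne `[CH:9]#[C:1]c1ccc(Br)cc1` is a terminal one: C9 carries a hydrogen, and C1 carries a benzene ring with a bromine on the opposite ring carbon. In the sulfenic acid `C[S:3][OH:6]`, S3 bears a methyl group and is bonded to O6, and O6 holds H6. The reacting atoms of the two molecules are therefore the two alkyne carbons, S3, O6 and H6. H6 goes from O6 to C1, and S3 bonds to C9. C1-C9, a triple bond in the alkyne, is a double bond in the product `C[S@:3](=[O:6])/[CH:9]=[CH:1]/c1ccc(Br)cc1`. There C1 bears the former H6 and the ring, and C9 bears S3 and its own hydrogen, with H6 and S3 on the same side of the double bond. S3 bears the methyl group, C9 and O6, drawn doubly bonded, and is a stereocentre as drawn. In this class two molecules meet at the saddle point; level, geometries and harmonic frequencies: B3LYP-D3(BJ)/def2-SVP, gas phase; both barriers count from the separated molecules. A barrier with zero-point energy is the electronic barrier plus the change in the energy that vibrations retain at absolute zero. On this step a correction of -1.3 kcal/mol links the electronic barrier, 9.2 kcal/mol, to the barrier with zero-point energy, 7.9 kcal/mol. -1.3 kcal/mol is the median correction over 338 of the class's steps, and -1.6 kcal/mol to -0.7 kcal/mol holds four in five of them; the step told here lies inside that range. On a further step of the class take 1.3 kcal/mol off the electronic barrier and keep a margin of 0.6 kcal/mol: that held in at least four of five counted steps. On this step the rule predicts 7.9 kcal/mol, the calculation finds 7.9 kcal/mol, 0.0 kcal/mol away, inside the margin.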